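Drawn side by side, the two reactions are `c1c[c:3]([B:1]2OCCO2)co1.C[C:5](=[O:4])[OH:7]>>c1c[cH:3]co1.C[C:5]([O:4][B:1]1OCCO1)=[O:7]` for the 3-furyl member and `C[C:3](C)(C)[B:1]1OCCO1.C[C:5](=[O:4])[OH:7]>>C[CH:3](C)C.C[C:5]([O:4][B:1]1OCCO1)=[O:7]` for the tert-butyl member. In both, B1 stands in a five-membered ring with two oxygens, and its third bond runs to C3. The group that varies is the one on B1, and C3 is its point of attachment: an atom that loses its bond to B1 and gains one to H7. In the 3-furyl member C3 belongs to a five-membered ring with one oxygen and has two ring neighbours; in the tert-butyl member it carries three methyl groups. The acid partner and the ring at B1 are identical in the two. B1-O4 and C3-H7 form, B1-C3 and H7-O7 break, C5-O4 drops to a single bond and O7-C5 gains double-bond character, and the reacting atoms form a ring of six atoms at the transition state. What does the swap at C3 do to the barrier, and what does it do to each of these bonds?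

What follows is electronic energy at ωB97M-V/def2-TZVP on geometries from B3LYP-D3(BJ)/def2-SVP in the gas phase wherever nothing else is named, with each barrier counted from the complex of the two partners. In the calculation, going from the 3-furyl member to the tert-butyl member raises the barrier in electronic energy above the complex of the two partners at ωB97M-V/def2-TZVP//B3LYP-D3(BJ)/def2-SVP in the gas phase by 14.4 kcal/mol, from 26.8 kcal/mol to 41.2 kcal/mol.

The group stands on C3. The bonds to ask about next are the two at that atom. How long is B1-C3 at each saddle point? B1-C3 at the transition state of the 3-furyl member, 1.73 Å, is shorter than that bond at the transition state of the tert-butyl member, 1.91 Å. And C3-H7, the bond that replaces it at that carbon? C3-H7 at the transition state of the 3-furyl member, 1.29 Å, is shorter than that bond at the transition state of the tert-butyl member, 1.44 Å. H7 also carries a bond to O7, the one that breaks on the acid side. H7-O7 at the transition state of the 3-furyl member, 1.34 Å, is longer than that bond at the transition state of the tert-butyl member, 1.26 Å.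

How far have the bonds come? The bond orders are of Wiberg's kind, in the IAO basis, at B3LYP-D3(BJ)/def2-SVP. The mean share of their change in bond order that the four forming and breaking bonds have made at the transition state of the tert-butyl member, 47%, is smaller than that at the transition state of the 3-furyl member, 53%. B1-O4 is the bond to measure the others against. At the transition state of the 3-furyl member, B1-C3 is less advanced than B1-O4, and at the transition state of the 3-furyl member, C3-H7 is less advanced than B1-O4. At the transition state of the tert-butyl member, B1-C3 is less advanced than B1-O4, and B1-O4 is further along than C3-H7 at the transition state of the tert-butyl member. B1-O4 is further along than H7-O7 at the transition state of the tert-butyl member, and at the transition state of the tert-butyl member, H7-O7 and B1-C3 are about equally far along. For the remaining features of the saddle points, the two members are about the same in the B1-O4 distance and the synchronicity, all at the transition state. As for its place on the path, the transition state is central in both members.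

Where does the step end? The reaction energy in electronic energy between the minima at the two ends of the path at ωB97M-V/def2-TZVP//B3LYP-D3(BJ)/def2-SVP in the gas phase for the 3-furyl member, -10.7 kcal/mol, is higher than that for the tert-butyl member, -14.2 kcal/mol.

And the C3-H7 distance at the transition state, does it go along with the barrier?

In this pair the lower barrier in electronic energy above the complex of the two partners at ωB97M-V/def2-TZVP//B3LYP-D3(BJ)/def2-SVP in the gas phase goes with the shorter C3-H7 distance at the transition state.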